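Here is the step on our board: `[Rh+2:3]<-1<-2<-3<-4(<-[c]5(C)[c]1([c]2([c-]3([c]54C)C)C)C)(<-[n:2]1c(cccc1)-c1[nH]c(c(C#N)c(-c2ccc(Cl)cc2)[cH:6]1)=O)[O:1]C(C)=[O:4]>>[Rh+2:3]<-1<-2<-3<-45(<-[c]6([c]1(C)[c]2([c]4([c-]36C)C)C)C)(<-[n:2]1c(-c2[nH]c(c(C#N)c([c:6]25)-c2ccc(Cl)cc2)=O)cccc1)<-[O:1]=C([OH:4])C`. We begin at the chlorine on the outer benzene ring and walk inward. That ring sits on a carbon of the six-membered pyridone, whose next atoms along one side carry a cyano group and a carbonyl. On its other side stands C6, still holding H6. The next pyridone carbon links to a pyridine, and the pyridine nitrogen N2 reaches Rh3. The ligands of Rh3 at the start include pentamethylcyclopentadienyl and acetate. At the start C6 is within reach of Rh3, a contact that is not drawn. What happens here is a carbon-hydrogen cleavage at rhodium in which a bound carboxylate takes the hydrogen. As drawn, Rh3-C6 and H6-O4 form, and C6-H6 breaks. Once C6 joins Rh3, a new ring runs through Rh3, N2, the linking pyridine carbon, the linking pyridone carbon and C6, five atoms in all, and acetic acid sits on Rh3 through O1. Both energies and geometries rest on a neural network potential named OrbMol v2. The start is the form with one arm of the carboxylate free, and the cost of getting there from the chelate is left out.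

The blind forecast saw the drawing, the type of step and a note on the start, and no number. The forecaster took the metal for a cationic, electron-poor centre and reasoned that, with C6 already touching Rh3 and O4 free to swing toward H6, little of the usual ring-closing and acetate-slippage cost remained in the barrier. C6 looked like an electron-rich, enamine-like position, which pointed to electrophilic attack by the metal and a fairly early, metalation-led saddle point. Against that, the forecaster weighed the twisted chlorophenyl group pressing on the methylated ring, the flattening the pyridyl link needed to close a five-membered metallacycle, and the pull of the cyano and carbonyl groups, and judged the barrier moderate. The strong new rhodium-carbon bond and the chelate, it reasoned, were largely paid back by the lost carbon-hydrogen bond and the crowding at the metal, which left the step only slightly downhill. At the transition state it pictured the bond from Rh3 to C6 nearly formed, and H6 roughly shared yet still nearer to carbon.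

Now we turn to the calculation. Where does H6 go? C6-H6 goes from 1.09 Å at the start to 1.34 Å at the saddle. At the transition state H6-O4 is 1.29 Å, at the end 0.99 Å. The angle C6-H6-O4 is 173° at the saddle. The forecast of 1.35 Å for C6-H6 in the transition structure was 0.01 Å too long. How far has the metal come? At the start Rh3-C6 is 2.41 Å, at the transition state 2.21 Å, at the end 2.08 Å. The guess of 2.22 Å for Rh3-C6 at the saddle point was 0.01 Å too long. Rh3-O1 moves from 2.07 Å at the start to 2.11 Å in the transition structure and to 2.18 Å at the end. The angle N2-Rh3-C6 is 77° in the transition state and 78° at the end.

OrbMol v2 was fitted to ωB97M-V/def2-TZVPD; a small network taught at this level on similar steps corrected its electronic energies. Now we put the energies on the board. The measure is gas-phase electronic energy, from the first minimum. We find a saddle point 7.8 kcal/mol above the start. The barrier comes from a single initial conformer. For the barrier the forecast came to 12.0 kcal/mol, 4.2 kcal/mol too high. The end lies 3.0 kcal/mol below the start, and from there we read a return barrier of 10.8 kcal/mol. For the end minus the start the guess, -3.0 kcal/mol, equals what was computed. Zero-point energy is not part of the electronic energies, and a hydrogen moves in this step. The system is a singly charged cation, computed without a counterion. Just this one step of the cycle was computed.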